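Reading the groups off the drawing, `FC(F)(F)[C:1]1=[C:9](C(F)(F)F)[C@@:4]2(c3ccco3)O[C@@H:3]1[CH:7]=[CH:5]2>>FC(F)(F)[c:1]1[c:9](C(F)(F)F)[c:4](-c2ccco2)o[cH:3]1.[CH:5]#[CH:7]`, C1 and C9 each carry a trifluoromethyl group, C4 carries a furan ring attached through the carbon next to the furan oxygen, and C3, C5 and C7 each carry one hydrogen.

The step drawn here, read from left to right, is a retro-Diels-Alder loss of an alkyne from a 7-oxanorbornadiene to a furan.

The reactant is a bridged bicycle: a six-membered carbocycle spanned by a single oxygen atom. Going round the carbocycle: C1, C9, C4, C5, C7, C3. C3 and C4 are the bridgeheads, and the oxygen links them. One double bond joins C1 and C9, the two carbons with trifluoromethyl groups. A second double bond joins C7 and C5, the two carbons with hydrogens. So one bridgehead, C3, bears a hydrogen, and the other, C4, bears the furan ring.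

Two bonds have to break: C4-C5 breaks and C3-C7 breaks. That releases C5 and C7 as a two-carbon unit. No bond forms between atoms that were unbonded on the left. The other four changes are changes of order. C9-C1 drops to a single bond. C4-C9 rises to a double bond, and C1-C3 rises to a double bond. C7-C5 rises to a triple bond. The oxygen keeps its two carbon neighbours, C3 and C4. The attached furan ring lies outside the list of bonds that change, and the trifluoromethyl groups stand on the same atoms on both sides.

New on the right: a second furan ring, built from the oxygen and the four carbons C3, C1, C9 and C4, joined to the old furan ring through C4; and ethyne, made of C5 and C7, each with its hydrogen.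

In this class one molecule passes through the saddle point; level, geometries and harmonic frequencies: B3LYP-D3(BJ)/def2-SVP; an ideal gas, 298.15 K, 1 atm; barriers count from the reactant at its lowest located minimum. From electronic to Gibbs free energy a barrier adds three changes: zero-point energy, thermal enthalpy, and entropy times minus the temperature. In electronic energy 33.7 kcal/mol, in free energy 30.6 kcal/mol: this reaction's correction comes to -3.1 kcal/mol. One molecule keeps its translation and nearly all its rotation: the entropy term alone comes to -0.6 kcal/mol. 196 reactions counted for the class: a median correction of -3.8 kcal/mol, four in five between -4.4 kcal/mol and -3.0 kcal/mol; here it lies inside that range. A margin of 0.8 kcal/mol around the electronic barrier less 3.8 kcal/mol took in at least four in five of these reactions: keep it for a further reaction. Here: 29.9 kcal/mol with the median correction, 30.6 kcal/mol by the calculation: 0.7 kcal/mol apart, inside the margin.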